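Exam question: starting from the structures, describe how the diazo compound `[N-]=[N+]=Cc1ccc(Cl)cc1` and the alkyne `CC#CCC#N` combine, where the transition state lies and how high it stands.

The reaction as drawn is `Clc1ccc([CH:2]=[N+:9]=[N-:4])cc1.C[C:7]#[C:8]CC#N>>C[C:7]1=[C:8](CC#N)[N:4]=[N:9][C@@H:2]1c1ccc(Cl)cc1`. In the diazo compound, C2 carries one hydrogen and the chlorophenyl ring and is bonded to N9, and N9 is bonded to the terminal atom N4; formally, N9 bears the positive charge and N4 the negative one. In the alkyne, C7 carries a methyl group, and C8 carries a methylene group that in turn bears the cyano group. C7 and C8 are joined by a triple bond on the left of the arrow and by a double bond on the right. The cyano group stands one carbon away from C8 and is drawn alike on both sides, and the chlorine stays on its ring. Reading across the arrow, C2-C7 forms and N4-C8 forms: two new bonds, which link the two molecules at both ends. C2-N9 drops to a single bond. The product holds a five-membered ring, with the methyl group on C7, the methylene group on C8 and the chlorophenyl ring on C2, which keeps its hydrogen and is now a stereocentre.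

The step drawn here, read from left to right, is a 1,3-dipolar cycloaddition of a diazo compound to an alkyne.

To follow the path, two conventions are needed. For the energies, what follows is electronic energy at B3LYP-D3(BJ)/def2-SVP in the gas phase, with each barrier counted from the complex of the two partners, wherever nothing else is named. For the bonds, by bond order is meant the Wiberg bond order in the IAO basis, by charge the IAO charge.

The pairs of atoms to watch are C2 with C7 and N4 with C8. Near the start, 4% into the stretch of the path in which the bonds change, the electronic energy at B3LYP-D3(BJ)/def2-SVP in the gas phase stands at 13.3 kcal/mol above the complex of the two partners; C2-C7 is 2.63 Å long (bond order 0.06), N4-C8 is 2.54 Å long (0.06).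

Where on the path does the transition state lie? The transition state comes at 32% of the stretch of the path in which the bonds change.

How high does it stand? Its height in the calculation is a 19.9 kcal/mol barrier in electronic energy above the complex of the two partners at B3LYP-D3(BJ)/def2-SVP in the gas phase. Beside that figure stands a 21.6 kcal/mol barrier in electronic energy above the complex of the two partners at ωB97M-V/def2-TZVP//B3LYP-D3(BJ)/def2-SVP in the gas phase.

How far have the two forming bonds come at the transition state? The two forming bonds have made 26% of their change in bond order at the transition state, on average: by that measure (under 40% early, over 60% late) it is early; where it lies on the way, in per cent of the stretch, is another measure.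

Along the path the bonds change in one stage.

C2-C7 and N4-C8 are the bonds to look at here. 75% into the stretch of the path in which the bonds change, the electronic energy at B3LYP-D3(BJ)/def2-SVP in the gas phase stands at 7.8 kcal/mol below the complex of the two partners; C2-C7 is 1.77 Å long (bond order 0.83), N4-C8 is 1.82 Å long (0.77).

At 75% of that stretch the path is not yet at its end: the energy there lies 35.3 kcal/mol above the minimum at the product end of the path. The calculation gives a -43.1 kcal/mol reaction energy in electronic energy between the minima at the two ends of the path at B3LYP-D3(BJ)/def2-SVP in the gas phase.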